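Problem. A five-membered ring opens while its methyl group changes nitrogen: `O=[c:3]1[o:4][cH:5][n:1][n:8]1[CH3:9]>>O=[C:3]=[N:8][N:1]([CH:5]=[O:4])[CH3:9]`. How high is the barrier above the reactant, and what is the reaction energy? The convention for the answer follows.

The data set of Grambow, Pattanaik and Green gives the saddle point and the energies at B97-D3/def2-mSVP: electronic energies with zero-point energy in the gas phase, each side as the set optimised it. Ours, at B3LYP-D3(BJ)/def2-SVP on the set's geometries, are the bond orders (Wiberg, IAO basis), the IAO charges and any energy named at that level. The set checked that the motion of the imaginary mode fits the bonds that change, and it reports no path followed down from the saddle point.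

Solution. Begin with the drawn structures. In the reactant `[CH3:9][n:8]1[n:1][cH:5][o:4][c:3]1=O` the methyl carbon C9 sits on N8, and N8 is bonded to N1 and to the carbonyl carbon C3. In the product `[CH3:9][N:1]([CH:5]=[O:4])[N:8]=[C:3]=O` the methyl group sits on N1. So C9-N8 breaks and C9-N1 forms. The ring bond O4-C3 breaks as well, which leaves C3 and N8 in an isocyanate group and O4 as the oxygen of a formyl group on N1.

What kind of saddle point does that call for? The forecaster pictured C9 bridging the two nitrogens. It reasoned that a saturated carbon brings nothing to stabilise such a bridge, so the shift should be costly. The forecaster thought that giving up the ring's delocalisation would add to the cost. It expected the new bond to C9 to be long at the saddle point, and it expected the ring bond to oxygen to be stretched to a like extent.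

How do the three bonds stand at the saddle point? The calculation gives C9-N1 at 1.92 Å and C9-N8 at 2.01 Å and O4-C3 at 1.50 Å at the transition state. On the new bond: the forecast of 2.05 Å for C9-N1 came out 0.13 Å too long, which counts as a hit. For the ring bond the reference is an O4-C3 distance of 1.42 Å in the reactant. On that bond: the blind forecast of 1.95 Å for O4-C3 at the transition state came out 0.45 Å too long. The bond orders speak to the same question: the bond order of C9-N8 at the transition state, 0.39, is smaller than that of O4-C3, 0.82. As shares of change, C9-N8 has made 61% of its change in bond order at the transition state, and O4-C3 has made 14% of its change in bond order.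

How high is the climb? The calculation gives a 76.0 kcal/mol barrier above the reactant. On the height: the blind forecast of 58.0 kcal/mol for the barrier came out 18.0 kcal/mol too low. For the two sides the calculation gives a reaction energy of 8.4 kcal/mol. The way back has a reverse barrier of 67.6 kcal/mol above the product.

The answer: a barrier of 76.0 kcal/mol above the reactant at B97-D3/def2-mSVP; a reaction energy of 8.4 kcal/mol at B97-D3/def2-mSVP.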